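`O=C[C:9]([CH:1]=[CH2:5])=[CH2:3].Fc1ccc([CH:8]=[O:4])cc1`

C9 carries a formyl group and is bonded to C1 and C3. C3 is a methylene end, and C5, bonded to C1, is another. In the second molecule, C8 carries a fluorophenyl ring and a hydrogen and is double-bonded to O4. Drawn in full, the step is `O=C[C:9]([CH:1]=[CH2:5])=[CH2:3].Fc1ccc([CH:8]=[O:4])cc1>>O=C[C:9]1=[CH:1][CH2:5][O:4][C@@H:8](c2ccc(F)cc2)[CH2:3]1`. As drawn, from left to right, this step is a hetero-Diels-Alder reaction of a diene with a heterodienophile. Two bonds form, C3-C8 and C5-O4. C8-O4 drops to a single bond, C3-C9 and C1-C5 each drop to a single bond, and C9-C1 rises to a double bond. The product holds a six-membered ring through C9, C1, C5, O4, C8 and C3, with the formyl group still on C9. The transition state is endo, and its reacting atoms form a ring of six atoms.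

How high is the barrier of this step? The question stays open until three things are known: what kind of energy is meant, where the count starts, and which level supplies it. A careful reader fixes those ahead of any number, and here the level is ωB97M-V/def2-TZVP//B3LYP-D3(BJ)/def2-SVP in the gas phase and the energies are given in electronic energy, unless something else is named; a barrier is counted from the separated molecules. On that footing the calculation gives a barrier of 23.9 kcal/mol at ωB97M-V/def2-TZVP//B3LYP-D3(BJ)/def2-SVP in the gas phase, in electronic energy, above the separated molecules.

From where else can the count start? The two partners also form a complex, a minimum at the reactant end of the path. The same saddle point then carries a barrier of 27.8 kcal/mol at ωB97M-V/def2-TZVP//B3LYP-D3(BJ)/def2-SVP in the gas phase, in electronic energy, above the complex of the two partners. How far apart do the two zeros lie at the level of the geometries? Counted from the complex of the two partners the barrier in electronic energy at B3LYP-D3(BJ)/def2-SVP in the gas phase is 5.3 kcal/mol higher than counted from the separated molecules. One caution: in a basis of this size each partner borrows the other's basis functions once the two are close, which lowers the complex and the transition state by a few kcal/mol against the separated molecules (basis-set superposition).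

What happens when the structures stay and the level is exchanged? One set of structures, the saddle point and the minima on both sides as optimised at B3LYP-D3(BJ)/def2-SVP, gives a barrier in electronic energy above the separated molecules in the gas phase of 18.7 kcal/mol at B3LYP-D3(BJ)/def2-SVP, 21.8 kcal/mol at M06-2X/6-311+G(d,p), 16.4 kcal/mol at PBE0-D3(BJ)/def2-SVP, 19.1 kcal/mol at PBE0-D3(BJ)/def2-TZVP and 23.9 kcal/mol at ωB97M-V/def2-TZVP. How far does each of these stand from the level of the geometry? Set against B3LYP-D3(BJ)/def2-SVP, M06-2X/6-311+G(d,p)//B3LYP-D3(BJ)/def2-SVP raises the barrier, counted from the separated molecules, by 3.1 kcal/mol, both in electronic energy in the gas phase. Next, set against B3LYP-D3(BJ)/def2-SVP, PBE0-D3(BJ)/def2-SVP//B3LYP-D3(BJ)/def2-SVP lowers the barrier, counted from the separated molecules, by 2.3 kcal/mol, both in electronic energy in the gas phase. Last, set against B3LYP-D3(BJ)/def2-SVP, PBE0-D3(BJ)/def2-TZVP//B3LYP-D3(BJ)/def2-SVP moves the barrier, counted from the separated molecules, by 0.4 kcal/mol, which counts as about the same, both in electronic energy in the gas phase.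

Where does the step lead? The path closes with a reaction energy of -23.4 kcal/mol at ωB97M-V/def2-TZVP//B3LYP-D3(BJ)/def2-SVP in the gas phase, in electronic energy, between the minima at the two ends of the path. Beside it stands a reaction energy of -20.5 kcal/mol at B3LYP-D3(BJ)/def2-SVP in the gas phase, in electronic energy, between the minima at the two ends of the path.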